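How high is the barrier to turning the amide in this molecule? We start from the drawing: `[C:5](=[O:2])([N:7]1[CH2:4]C[C@H]([NH:3]S(=O)(=O)c2c3c(ccc(c3)Br)[nH]c2C(=O)N)[CH2:8]1)[CH:1]=[CH2:6]`. We see a pyrrolidine ring whose nitrogen, N7, carries a propenoyl group: the carbonyl carbon C5 with its oxygen O2, then the vinyl carbons C1 and C6. Inside the ring, N7 has two neighbours, C4 and C8. C8 leads straight to the ring carbon that holds the sulfonamide nitrogen, and that nitrogen carries H3. The sulfonyl group joins an indole with a bromine on its benzene ring and a primary carboxamide on the neighbouring indole carbon. What happens here is a turn about the bond from carbon to nitrogen in a tertiary amide. The bond C5-N7 is our axis, with O2 and C1 at one end and C4 and C8 at the other. The neural network potential OrbMol v2 yielded the energies and coordinates.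

The drawing leaves several things open. Which ring carbon faces O2 at each end of the turn? What path does the carbonyl take between them? What happens to the axis and to the geometry at N7? Does H3 reach toward O2 on the way? What does the vinyl group do meanwhile? And what does the whole trip cost?

We take the ends first. C8 and C4 trade places: C8 is on the side of O2 in the first minimum, C4 in the second minimum. We follow the turn through the ring carbons. The torsion O2-C5-N7-C8 moves from about 5° in the first minimum to -61° at the saddle and to about -165° in the second minimum. The torsion angle O2-C5-N7-C4 reads 55° in the transition state, against about 140° in the first minimum and about 0° in the second minimum. At the transition state both groups on N7 lean toward O2, one on each face of the carbonyl plane. We look next at the atoms on the axis. In the first minimum C5-N7 is 1.37 Å, at the saddle point 1.44 Å, in the second minimum 1.36 Å. The total of the bond angles around N7 moves from 347° through about 330° at the transition state to 358°. C5-O2 is 1.22 Å in the first minimum, 1.21 Å in the transition state and 1.22 Å in the second minimum, and in the first minimum C5-C1 is 1.49 Å, at the saddle point 1.48 Å, in the second minimum 1.49 Å. We move out to the sulfonamide arm. H3···O2 stands at 2.1 Å at the transition state, against 2.3 Å in the first minimum and 4.0 Å in the second minimum. The group joined through C1-C5 turns as well, and the departure from flat about C1-C5 moves from about 35° through about 0° at the transition state to about 45°.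

Now we total the energies. Barriers count from the starting form, in gas-phase electronic energy, where nothing else is named. The turn costs a 12.1 kcal/mol barrier in electronic energy. The barrier belongs to a single initial conformer. We also write down a free energy barrier of 12.1 kcal/mol at 298 K and one atmosphere (Grimme's treatment of low modes). Counted from the start, the final form is 1.0 kcal/mol higher in electronic energy; in free energy at 298 K the end lies at 0.3 kcal/mol against the start. OrbMol v2 imitates ωB97M-V in def2-TZVPD. We tabulate 11.1 kcal/mol in electronic energy for the reverse step. Just one of the two paths over the top was followed.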